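`CC[C@:1]1(c2cccc(Cl)c2)[CH2:2][C:3](=O)[O:5]1`

C1 carries an ethyl group and a meta-chlorophenyl group, and it is bonded to C2, a methylene carbon, and to the ring oxygen O5. C3 is the carbonyl carbon, joined to C2 and O5, so the atoms C1, C2, C3 and O5 make up a four-membered ring. The step is drawn as `CC[C@:1]1(c2cccc(Cl)c2)[CH2:2][C:3](=O)[O:5]1>>CC[C:1](c1cccc(Cl)c1)=[O:5].O=[C:3]=[CH2:2]`. The step drawn here, read from left to right, is a [2+2] cycloreversion of a beta-lactone to a ketene and a carbonyl compound. C2-C1 and O5-C3 break, while C2-C3 and C1-O5 rise to double bonds.

The forecaster reasoned that opening the four-membered ring would lower the barrier. It reasoned that the aryl ring would stabilise positive charge building at C1. The meta chlorine was expected to weaken this help only slightly. The forecaster expected the conjugated aryl ketone to help as well. The need to generate ketene should keep the barrier up. The forecaster reasoned that ketene would also hold back the reaction energy. The forecaster judged that ring opening and the exchange of two single bonds for two pi bonds would roughly balance. It assumed that the entropy gain of fragmenting would not count in an electronic energy.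

Barriers are counted from the reactant at its lowest located minimum; unless something else is named they are given in electronic energy, in the gas phase, at ωB97M-V/def2-TZVP//B3LYP-D3(BJ)/def2-SVP. The calculation gives a barrier of 55.2 kcal/mol in electronic energy above the reactant at its lowest located minimum at ωB97M-V/def2-TZVP//B3LYP-D3(BJ)/def2-SVP in the gas phase. The blind forecast of 38.0 kcal/mol for the barrier in electronic energy above the reactant at its lowest located minimum at ωB97M-V/def2-TZVP//B3LYP-D3(BJ)/def2-SVP in the gas phase was 17.2 kcal/mol too low.

The end of the path itself serves as a second starting point, and it yields a barrier of 55.1 kcal/mol in electronic energy above the minimum at the reactant end of the path at ωB97M-V/def2-TZVP//B3LYP-D3(BJ)/def2-SVP in the gas phase.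

The geometries can also stay fixed while the method varies. With the saddle point and the minima on both sides kept as optimised at B3LYP-D3(BJ)/def2-SVP, the barrier in electronic energy above the reactant at its lowest located minimum in the gas phase comes to 48.4 kcal/mol at B3LYP-D3(BJ)/def2-SVP, 48.8 kcal/mol at B3LYP/6-31G(d), 45.7 kcal/mol at B3LYP-D3(BJ)/def2-TZVP, 55.8 kcal/mol at ωB97X-D/def2-TZVP and 55.2 kcal/mol at ωB97M-V/def2-TZVP. Taken one at a time, set against B3LYP-D3(BJ)/def2-SVP, B3LYP/6-31G(d)//B3LYP-D3(BJ)/def2-SVP moves the barrier, counted from the reactant at its lowest located minimum, by 0.4 kcal/mol, which counts as about the same, both in electronic energy in the gas phase. Set against B3LYP-D3(BJ)/def2-SVP, B3LYP-D3(BJ)/def2-TZVP//B3LYP-D3(BJ)/def2-SVP lowers the barrier, counted from the reactant at its lowest located minimum, by 2.7 kcal/mol, both in electronic energy in the gas phase. Set against B3LYP-D3(BJ)/def2-SVP, ωB97X-D/def2-TZVP//B3LYP-D3(BJ)/def2-SVP raises the barrier, counted from the reactant at its lowest located minimum, by 7.3 kcal/mol, both in electronic energy in the gas phase.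

Continuum solvent comes last. Going from the gas phase to a conductor-like polarizable continuum model of acetonitrile at B3LYP-D3(BJ)/def2-SVP, in electronic energy, moves the barrier, counted from the reactant at its lowest located minimum, by 0.0 kcal/mol, which counts as about the same, and going from the gas phase to the SMD (solvation model based on density) continuum model of acetonitrile at B3LYP-D3(BJ)/def2-SVP, in electronic energy, moves the barrier, counted from the reactant at its lowest located minimum, by 0.4 kcal/mol, which counts as about the same. With the second solvent, going from the gas phase to a conductor-like polarizable continuum model of toluene at B3LYP-D3(BJ)/def2-SVP, in electronic energy, moves the barrier, counted from the reactant at its lowest located minimum, by 0.0 kcal/mol, which counts as about the same, and going from the gas phase to the SMD (solvation model based on density) continuum model of toluene at B3LYP-D3(BJ)/def2-SVP, in electronic energy, moves the barrier, counted from the reactant at its lowest located minimum, by 0.5 kcal/mol, which counts as about the same.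

The path ends with a 24.8 kcal/mol reaction energy in electronic energy between the minima at the two ends of the path at ωB97M-V/def2-TZVP//B3LYP-D3(BJ)/def2-SVP in the gas phase. The same path shows a 21.7 kcal/mol reaction energy in electronic energy between the minima at the two ends of the path at B3LYP-D3(BJ)/def2-SVP in the gas phase. Separation of the products brings a 27.6 kcal/mol reaction energy in electronic energy between the separate, relaxed molecules of the two sides at ωB97M-V/def2-TZVP//B3LYP-D3(BJ)/def2-SVP in the gas phase. The blind forecast of 8.0 kcal/mol for the reaction energy in electronic energy between the separate, relaxed molecules of the two sides at ωB97M-V/def2-TZVP//B3LYP-D3(BJ)/def2-SVP in the gas phase was 19.6 kcal/mol too low.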